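The ring of atoms in which the bonds change can be read from the reaction as drawn, `O=C[C:9]([CH:2]=[CH2:6])=[CH2:5].c1cncc(C[CH:7]=[O:1])c1>>O=C[C:9]1=[CH:2][CH2:6][C@H:7](Cc2cccnc2)[O:1][CH2:5]1`. At the saddle point the reacting atoms form a ring of six atoms: C5, C9, C2 and C6 come from `[CH2:6]=[CH:2][C:9](=[CH2:5])C=O`, and C7 and O1 come from `[O:1]=[CH:7]Cc1cccnc1`. The step drawn here, read from left to right, is a hetero-Diels-Alder reaction of a diene with a heterodienophile. C6-C7 forms between a methylene end and the aldehyde carbon, and C5-O1 forms between the other methylene end and the aldehyde oxygen. C2-C9 rises to a double bond. C6-C2 drops to a single bond, C9-C5 drops to a single bond, and C7-O1 drops to a single bond. C9 carries an aldehyde group, and C7 carries a methylene link to a pyridine ring; both stand in the product as well. The transition state has the endo shape.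

The saddle point and the minima on both sides were optimised at B3LYP-D3(BJ)/def2-SVP, in the gas phase. Every other level discussed here is a single point on those geometries. How high is the barrier of this step, and how far does that figure differ from level to level while the geometries stay as they are? What energy lies between the two sides of the reaction at each level? Unless something else is named, barriers are counted from the separated molecules and given in electronic energy, in the gas phase, at B3LYP-D3(BJ)/def2-SVP.

Begin with a change of basis set alone: going from B3LYP-D3(BJ)/def2-SVP to B3LYP-D3(BJ)/6-31G(d)//B3LYP-D3(BJ)/def2-SVP, in electronic energy in the gas phase, moves the barrier, counted from the separated molecules, by 0.6 kcal/mol: the two values count as about the same. A change of functional on the original basis set comes next: going from B3LYP-D3(BJ)/def2-SVP to PBE0-D3(BJ)/def2-SVP//B3LYP-D3(BJ)/def2-SVP, in electronic energy in the gas phase, lowers the barrier, counted from the separated molecules, by 1.6 kcal/mol. The third level differs from the geometry's own in both functional and basis set: going from B3LYP-D3(BJ)/def2-SVP to PBE0-D3(BJ)/def2-TZVP//B3LYP-D3(BJ)/def2-SVP, in electronic energy in the gas phase, raises the barrier, counted from the separated molecules, by 2.4 kcal/mol. The remaining level is another functional on the original basis set: going from B3LYP-D3(BJ)/def2-SVP to ωB97X-D/def2-SVP//B3LYP-D3(BJ)/def2-SVP, in electronic energy in the gas phase, raises the barrier, counted from the separated molecules, by 3.6 kcal/mol.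

The barriers themselves come in the same order of levels. With the saddle point and the minima on both sides kept as optimised at B3LYP-D3(BJ)/def2-SVP, the barrier in electronic energy above the separated molecules in the gas phase comes to 12.4 kcal/mol at B3LYP-D3(BJ)/def2-SVP, 11.8 kcal/mol at B3LYP-D3(BJ)/6-31G(d), 10.8 kcal/mol at PBE0-D3(BJ)/def2-SVP, 14.8 kcal/mol at PBE0-D3(BJ)/def2-TZVP and 16.0 kcal/mol at ωB97X-D/def2-SVP.

Now the two sides of the reaction, with the separate molecules on the left and `O=C[C:9]1=[CH:2][CH2:6][C@H:7](Cc2cccnc2)[O:1][CH2:5]1`, a six-membered ring holding O1, on the right. The calculation arrives at a reaction energy that comes to -33.1 kcal/mol in electronic energy between the separate, relaxed molecules of the two sides at B3LYP-D3(BJ)/def2-SVP in the gas phase. Beside it stands a reaction energy that comes to -32.8 kcal/mol in electronic energy between the separate, relaxed molecules of the two sides at B3LYP-D3(BJ)/6-31G(d)//B3LYP-D3(BJ)/def2-SVP in the gas phase. The next value is a reaction energy that comes to -41.8 kcal/mol in electronic energy between the separate, relaxed molecules of the two sides at PBE0-D3(BJ)/def2-SVP//B3LYP-D3(BJ)/def2-SVP in the gas phase. Then comes a reaction energy that comes to -36.3 kcal/mol in electronic energy between the separate, relaxed molecules of the two sides at PBE0-D3(BJ)/def2-TZVP//B3LYP-D3(BJ)/def2-SVP in the gas phase. The series closes with a reaction energy that comes to -38.6 kcal/mol in electronic energy between the separate, relaxed molecules of the two sides at ωB97X-D/def2-SVP//B3LYP-D3(BJ)/def2-SVP in the gas phase.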